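Start with the groups on the reacting atoms, as you can read them off this drawing: `C1CC[CH:2]=[N+:8]([O-:1])C1.C[N:3]=[CH2:5]>>C[N:3]1[O:1][N:8]2CCCC[C@H:2]2[CH2:5]1`. As drawn, from left to right, this step is a 1,3-dipolar cycloaddition of a nitrone to an imine. This way round is one of two ways in which these two partners could add; calculation alone does not settle which way such partners take in an experiment. What is the first molecule? It is a six-membered ring of five carbons and one nitrogen: four methylene groups, then C2, then N8. C2 carries one hydrogen and a double bond to N8. N8 carries a formal positive charge, and O1, bonded to it, a formal negative charge. And the second molecule? It is an open chain: a methylene end, C5, double-bonded to N3, with a methyl group on N3. Which bonds change? Two bonds form: C2-C5 joins the ring carbon to the methylene end, and O1-N3 joins the oxygen to the nitrogen that bears the methyl group. C2-N8 drops to a single bond, and C5-N3 drops to a single bond. What do you get? A five-membered ring runs through O1, N3, C5, C2 and N8, and it shares C2-N8 with the six-membered ring. Neither O1 nor N8 bears a formal charge in the product. C2 carries hydrogen, C5, N8 and a ring methylene, and the product is drawn with one defined configuration there. A barrier is counted from the separated molecules; the level is B3LYP-D3(BJ)/def2-SVP throughout, and the kind of energy is electronic; the geometries are those optimised in the gas phase, and a solvent model enters by single-point energies on them. This step's numbers are for its endo transition state, which lies above the exo one. From a conductor-like polarizable continuum model of acetonitrile to the SMD (solvation model based on density) continuum model of acetonitrile this step's barrier goes from 21.9 kcal/mol to 20.7 kcal/mol: a change of -1.2 kcal/mol. Looking at all 65 counted steps of this class, the same change of model shifts the barrier by -1.1 kcal/mol in the median, and by -1.7 kcal/mol to -0.6 kcal/mol in eight of ten; this step does not belong to those counted and lies within that span; like most steps that carry a note of their own, this step was left out of the count. For a further step that belongs to this class, take 1.1 kcal/mol off the value in the conductor-like model of acetonitrile, and the result estimates that step's barrier in the SMD model of acetonitrile; the margin on that is 0.6 kcal/mol, the span's greatest distance from the median; the margin tells how well the one model's barrier can stand in for the other's, nothing on either model's accuracy; more than half of the median shift is margin here (0.6 kcal/mol of 1.1 kcal/mol): the direction carries to a further step, the size much less so. On the present step 21.9 kcal/mol less 1.1 kcal/mol comes out at 20.8 kcal/mol; in the SMD model of acetonitrile the calculation finds 20.7 kcal/mol; the two lie 0.1 kcal/mol apart, inside the margin; had nothing been taken off, 1.2 kcal/mol would lie between the two.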